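The reaction reads `c1n(c(=O)c2snc(c2[n:5]1)C(N)=O)CC(=O)NCc1ccc(cc1)OC.c1c(ccc(c1)[CH2:2][Br:7])F>>C(NC(=O)Cn1c(=O)c2c(c(C(=O)N)ns2)[n+:5](c1)[CH2:2]c1ccc(F)cc1)c1ccc(cc1)OC.[Br-:7]`. The substrate holds a six-membered ring fused to a five-membered ring that contains sulfur and nitrogen. N5 sits in the ring with the carbonyl group, and it carries no substituent. One neighbour of N5 is a ring carbon bearing hydrogen, which separates it from the ring nitrogen with the amide side chain. The other neighbour is a fusion carbon, and next to that carbon, in the sulfur ring, stands the carbon with the primary carboxamide group. C2 is a methylene carbon between Br7 and a benzene ring with fluorine opposite it. The new bond N5-C2 forms and C2-Br7 breaks; N5 bears a positive formal charge in the product, and bromide leaves as an anion.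

As drawn, the step is a displacement of halide from an alkyl halide by the ring nitrogen of a pyridine-type heteroarene.

How high is the barrier of this step? Does one number describe it, or does the number change with the kind of energy and with the zero of the count?

One frame comes before any energy: the measure is gas-phase electronic energy, from the separated molecules, if nothing else is said. Both geometries and energies stem from a neural network potential named OrbMol v2. In that frame, the step faces a 27.4 kcal/mol barrier in electronic energy above the separate molecules. The barrier is that of one initial conformer.

What becomes of this number when the bare electronic energy gives way to free energy? The treatment of low modes after Grimme gives each vibration an entropy between that of a harmonic oscillator and that of a free rotor, closer to the rotor the softer the vibration, while zero-point energy and enthalpy stay harmonic. The same saddle point now carries a 42.4 kcal/mol barrier in free energy (low modes treated after Grimme, at 298 K and 1 atm) above the isolated molecules. The barrier from the separate molecules grows by 15.0 kcal/mol as free energy is used instead of electronic energy.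

From where is the barrier counted? Two partners offer two zeros, one with the molecules apart and one with the molecules joined in a single minimum. For the joined pair, the saddle point stands at a 40.2 kcal/mol barrier in electronic energy above the complex of both partners. From the two partners' complex the electronic barrier is 12.8 kcal/mol higher than from the separated molecules. In free energy, the figure for the joined pair is a 39.8 kcal/mol barrier in free energy above the partners' complex. The potential imitates ωB97M-V with def2-TZVPD.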